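What could the forecaster see? It saw drawn structures and a list of the bonds that change, and it saw no number. The step as drawn is this: `C1[C@@H](NC(OC(C)(C)C)=O)CN(C1)[C@H](c1ccncc1)c1[c:2]([O-:6])c(OC)ccc1OC.C[CH2:4][Br:8]>>C(OC(C)(C)C)(N[C@@H]1CCN(C1)[C@@H](c1[c:2](c(ccc1OC)OC)[O:6][CH2:4]C)c1ccncc1)=O.[Br-:8]`. The step is an SN2 attack on an alkyl halide by an aryloxide. In the substrate on the left, O6 is bonded to ring carbon C2 and carries the negative charge. In the bromoethane, the methylene carbon C4 is bonded to Br8. On the right O6-C4 forms and C4-Br8 breaks, and bromide is the second product. The drawing alone tells neither how high the step is nor how long the changing bonds are at the saddle point.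

The forecaster pictured O6 attacking C4 from the back, with bromide leaving on the far side. The forecaster reasoned that charge spread into the ring would make O6 a weak nucleophile. The methyl group on C4 should add some cost, and the neighbouring methoxy group should help slightly. The forecaster argued that the carbamate hydrogen might reach toward O6 and bind the charge tightly. It guessed one figure for the free energy barrier from these points. The forecaster reasoned that the step should run downhill with a stabilised nucleophile, and it expected partial bonds from C4 to both O6 and Br8. It guessed one length for O6-C4 and one for C4-Br8 at the saddle point.

A height needs a scale: numbers mean gas-phase free energy (298 K and 1 atm, low modes after Grimme), counted from the partners' complex, if nothing else is said. Both geometries and energies were computed with a neural network potential named OrbMol v2. How high, then, is the climb? The computation finds a barrier that comes to 15.7 kcal/mol. The blind forecast of 18.0 kcal/mol for the barrier ended up 2.3 kcal/mol too high. The barrier belongs to a single initial conformer.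

To say how far a bond has changed, a measure has to be named: GFN2-xTB yielded both the charges and the Wiberg bond orders. The saddle point shows an O6-C4 bond order of 0.32 at the saddle point, a C4-Br8 bond order of 0.51 and a C2-O6 bond order of 1.31. And where has the charge gone? The substrate has given up charge at the saddle point, and the bromoethane has taken up charge at the saddle point.

That leaves the distances. What of the carbon-bromine bond? The computed structures have C4-Br8 measuring 1.98 Å at the path's start and C4-Br8 at 2.45 Å in the transition state. The guess of 2.40 Å for C4-Br8 lay 0.05 Å too short. On the oxygen side, the optimised structures give O6-C4 at 1.46 Å at the path's product end and O6-C4 at 2.07 Å in the transition structure. The forecast of 2.00 Å for O6-C4 lay 0.07 Å too short. The potential was trained to match ωB97M-V in def2-TZVPD.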